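What does the step `[CH:9]#[N+:3][CH2-:6].CN(C)[CH:4]=[CH2:5]>>CN(C)[C@@H:4]1[CH:9]=[N:3][CH2:6][CH2:5]1` make and break, and what barrier does the calculation give it?

C9-C4 and C6-C5 must form, and C4-C5 drops to a single bond. As drawn, from left to right, this step is a 1,3-dipolar cycloaddition of a nitrile ylide to an alkene. The ylide is a chain of three heavy atoms: C9 carries one hydrogen and is triply bonded to N3, which has a formal positive charge, and N3 is singly bonded to C6, a methylene end with a formal negative charge. In the alkene, C4 bears a dimethylamino group and one hydrogen, and C5 is a methylene end. The product is a neutral five-membered ring that holds a carbon-nitrogen double bond in place of the ylide's triple bond, and C4 is now a stereocentre. Both barriers are electronic energies in the gas phase, counted from the separated molecules, on geometries from B3LYP-D3(BJ)/def2-SVP. This step's barrier reads 12.3 kcal/mol at B3LYP/def2-SVP and 5.9 kcal/mol at B3LYP-D3(BJ)/def2-SVP, a move by -6.4 kcal/mol. Of its class 105 steps are computed alike: for them that move has a median of -7.1 kcal/mol, and eight of ten lie between -8.1 kcal/mol and -6.3 kcal/mol: this step lies inside that span. With the median of the class added, the barrier at B3LYP/def2-SVP met the one at B3LYP-D3(BJ)/def2-SVP within 1.0 kcal/mol in eight of ten or more of the counted steps; the same sum and allowance serve for a next step computed alike. With nothing added this step's barrier at B3LYP/def2-SVP lies 6.4 kcal/mol from the one at B3LYP-D3(BJ)/def2-SVP; the class's median brings it to 5.2 kcal/mol, which is 0.7 kcal/mol off: within the allowance. The 105 steps counted include this step.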